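The groups next to the metal set the scene for this step: `[CoH:4]<-1(<-[P:1](c2ccccc2)(c2ccccc2)c2ccccc2)(<-[CH:5]([C@@]2(O)CC(=O)[C@]3(C(OC)=O)[C@@](C)(CC[C@H]3C)[C@@H]2C)=[CH2:3]1)(<-[C-]#[O+])<-[C-]#[O+]>>[Co:4](<-[C-]#[O+])([C@@H:5]([C@@]1([C@H]([C@]2(C)CC[C@@H](C)[C@]2(C(OC)=O)C(=O)C1)C)O)[CH3:3])(<-[C-]#[O+])<-[P:1](c1ccccc1)(c1ccccc1)c1ccccc1`. At the start Co4 bears triphenylphosphine and two carbon monoxide ligands. H4 and the alkene C5-C3 fill the remaining places on Co4, with a methylene at C3 and a polycyclic tertiary carbinol on C5. What happens here is a hydride shift from cobalt to the end carbon of a bound alkene. The ring system also holds a ketone and a methyl ester. No other reactive group of the molecule was examined. This is a single step of the cycle, from a complex taken as already formed. One arrangement of the ligands was computed. The neural network potential OrbMol v2 supplied energies and geometries; OrbMol v2 imitates ωB97M-V/def2-TZVPD, and a small network trained at this level on similar steps corrected energies and geometries alike. All three points were calculated as singlets.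

The forecaster was given the drawing, the kind of step, the method and a note on the starting form, but no number. The forecaster read the start as a saturated hydride whose carbonyls withdrew electron density, and it judged that this left the Co4-H4 bond fairly easy to engage, while the phosphine added electron density and bulk. It reasoned that the alkene, out of line with Co4-H4, had to turn first, adding a torsional cost and a loss of back-donation to an intrinsically small transfer barrier. It also judged that the congested carbinol on C5 pressed the polycyclic framework toward the phosphine and carbonyls as the secondary alkyl formed, which raised the barrier moderately. For the end, the forecaster weighed a new carbon-hydrogen bond in place of weaker metal-hydrogen and alkene interactions, an agostic contact from the new methyl group and some help from the nearby hydroxyl against strain and the vacant site of an unsaturated alkyl. It expected these terms to offset each other largely, leaving the step slightly uphill. It placed the saddle point early to central, with H4 leaning strongly toward C3 and still closely held by Co4, C3-H4 well above a finished bond and Co4-H4 only modestly stretched.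

Gas-phase electronic energy is meant, measured from the starting form. The calculation yields a barrier of 8.3 kcal/mol. The barrier belongs to one starting conformer. The second minimum sits 1.3 kcal/mol below the first, and this step carries a return barrier of 9.6 kcal/mol. Zero-point energy is missing from the electronic energies, while a hydrogen moves in this step. C3-H4 forms, and Co4-H4 and Co4-C3 pass into an agostic contact. The drawing leaves it out, but at the end H4 and C3 are still held by Co4, an agostic contact. At the top of the barrier C3-H4 is 1.63 Å, in the final form 1.17 Å, and Co4-H4 is 1.47 Å in the starting form, 1.49 Å at the top of the barrier and 1.73 Å in the final form. Co4-C3 is 2.08 Å in the starting form, 2.08 Å at the top of the barrier and 2.20 Å in the final form, and C5-C3 is 1.39 Å in the starting form, 1.41 Å at the top of the barrier and 1.49 Å in the final form. At the top of the barrier Co4-C5 is 2.04 Å, in the final form 1.96 Å, and Co4-P1 is 2.19 Å in the starting form, 2.24 Å at the top of the barrier and 2.24 Å in the final form. The angle C5-Co4-H4 measures 84° at the top of the barrier. The alkene starts turned across the bond from Co4 to H4 and has not fully lined up at the saddle point. At the start P1 stands beside H4 on Co4, and at the end it still stands beside H4.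

The verdicts follow. For the barrier the forecast was 13.0 kcal/mol, 4.7 kcal/mol too high, and the guess for the end minus the start, 2.0 kcal/mol, turned out 3.3 kcal/mol too high. For C3-H4 in the transition structure the forecast was 1.70 Å, 0.07 Å too long, and the forecast of 1.54 Å for Co4-H4 at the saddle came out 0.05 Å too long. The drawing fixed which carbon ends on cobalt, and the calculation did not choose it.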